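Start with the five-membered ring on the left, and with what sits on it: `CC(=O)N(C)c1cccc([C:4]2=[CH:7][C:5](=[O:2])[C:9](=[O:1])[O:3]2)c1>>CC(=O)N(C)c1cccc([C:4]([CH:7]=[C:5]=[O:2])=[O:3])c1.[C-:9]#[O+:1]`. You can read a good deal off this drawing, class. C4 carries an aryl ring, and that ring carries an amide group. C4 is bonded to the ring oxygen O3 and, through a double bond, to C7. C7 bears a hydrogen and links C4 to the ketone carbon C5, which holds O2. Then comes C9, with O1 on it, sitting between C5 and O3.

As drawn, from left to right, this step is a loss of carbon monoxide from a furan-2,3-dione to an alpha-oxoketene.

What has to change? Two bonds break, O3-C9 and C9-C5, and C9 leaves with O1 as carbon monoxide. In the same step O3-C4 rises to a double bond, C5-C7 rises to a double bond, C9-O1 rises to a triple bond, and C7-C4 drops to a single bond.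

What would you guess from the structures alone? A forecaster reasoned like this. It thought O3-C9 would be the weaker and more polar of the two bonds. It argued that the lone pairs on O3 and the aryl ring on C4 would assist that rupture. The forecaster expected O3-C9 to break before C9-C5 and pictured two stages through one saddle point. The forecaster assumed a strongly downhill step, so it expected a central transition state. It reasoned that two bonds would break with nothing formed to compensate (a mistake, since new π bonds do form), and it guessed a figure for the barrier from that.

Now walk along the path with me. Energies are given in electronic energy at B3LYP-D3(BJ)/def2-SVP in the gas phase, unless something else is named, and a barrier is counted from the minimum at the reactant end of the path, and the bond orders are of Wiberg's kind, in the IAO basis.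

Keep your eye on O3-C9 and C9-C5: 2% into the stretch of the path in which the bonds change, the electronic energy at B3LYP-D3(BJ)/def2-SVP in the gas phase stands at 5.8 kcal/mol above the minimum at the reactant end of the path; O3-C9 is 1.48 Å long (bond order 0.87), C9-C5 is 1.62 Å long (0.83).

Where does the transition state lie? The transition state comes at 49% of the stretch of the path in which the bonds change. Look at O3-C9 and C9-C5 at that point: 49% into the stretch of the path in which the bonds change, the electronic energy at B3LYP-D3(BJ)/def2-SVP in the gas phase stands at 28.5 kcal/mol above the minimum at the reactant end of the path; O3-C9 is 2.07 Å long (bond order 0.25), C9-C5 is 2.08 Å long (0.36). The blind forecast that the transition state would be central does not hold: judged by how far the bond changes have come, the transition state is late.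

How high is this saddle point? The climb comes out as a barrier of 28.5 kcal/mol in electronic energy above the minimum at the reactant end of the path at B3LYP-D3(BJ)/def2-SVP in the gas phase. Right beside it stands a barrier of 28.2 kcal/mol in electronic energy above the minimum at the reactant end of the path at ωB97M-V/def2-TZVP//B3LYP-D3(BJ)/def2-SVP in the gas phase. As for the height, the blind forecast of 35.0 kcal/mol for the barrier in electronic energy above the minimum at the reactant end of the path at B3LYP-D3(BJ)/def2-SVP in the gas phase came out 6.5 kcal/mol too high.

Do the two bonds change together or one after the other? The blind forecast that O3-C9 would change before C9-C5 along the path holds: along the path O3-C9 changes before C9-C5. You can put figures on this: O3-C9 is half changed at 27% of the stretch of the path in which the bonds change, and C9-C5 is half changed at 43% of that stretch. At the saddle point itself, O3-C9 is further along than C9-C5 at the transition state.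

Turning to the overall course, the blind forecast that the path would run in two stages does not hold: the path has a single stage.

Finally, at 49% of the stretch of the path in which the bonds change the path is not yet at its end: the energy there lies 9.4 kcal/mol above the minimum at the product end of the path. The calculation gives a 19.1 kcal/mol reaction energy in electronic energy between the minima at the two ends of the path at B3LYP-D3(BJ)/def2-SVP in the gas phase. The forecaster's assumption of a strongly downhill step does not hold at this level: in electronic energy the step is uphill.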